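Question: for the step written out below, how high is the barrier, and what does that figure depend on?

In `Oc1ccc(-[c:3]2nc[cH:9][n:5][n:4]2)cc1` the hydroxyphenyl group sits on C3, which lies between N4 and a further ring nitrogen. C9 carries a hydrogen and is bonded to N5, and N4 and N5 are bonded to each other. The ring has six atoms, three of them nitrogen. In `CS[C:6]#[CH:1]` the methylthio group sits on C6 and a hydrogen on C1. The whole step is written `Oc1ccc(-[c:3]2nc[cH:9][n:5][n:4]2)cc1.CS[C:6]#[CH:1]>>CS[c:6]1[cH:9]cn[c:3](-c2ccc(O)cc2)[cH:1]1.[N:5]#[N:4]`. C3-C1 and C9-C6 form, while C3-N4 and N5-C9 break. N4 and N5 leave as dinitrogen. In the new ring the hydroxyphenyl group stays on C3 and the methylthio group on C6.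

The step drawn here, read from left to right, is a Diels-Alder reaction of a triazine or pyridazine with an alkyne in which dinitrogen leaves in the same kinetic step. From the saddle point the path followed at this level leads down to the aromatic ring and dinitrogen and passes the bicyclic adduct's geometry without stopping at a minimum.

How high is the saddle point of this step? How far does that figure move with the kind of energy, with the level and with the medium? Where does the step end?

Unless the sentence names something else, read every energy as electronic energy at ωB97M-V/def2-TZVP on geometries from B3LYP-D3(BJ)/def2-SVP in the gas phase and every barrier as measured from the separated molecules. On this footing the calculation finds a barrier that comes to 22.5 kcal/mol in electronic energy above the separated molecules at ωB97M-V/def2-TZVP//B3LYP-D3(BJ)/def2-SVP in the gas phase.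

What becomes of this figure as the kind of energy changes, with the saddle point itself left as it is? The next kind brings a barrier that comes to 22.9 kcal/mol in electronic energy with zero-point energy above the separated molecules at ωB97M-V/def2-TZVP//B3LYP-D3(BJ)/def2-SVP in the gas phase. Then comes a barrier that comes to 22.5 kcal/mol in enthalpy above the separated molecules at ωB97M-V/def2-TZVP//B3LYP-D3(BJ)/def2-SVP in the gas phase. The free energy enters with a barrier that comes to 35.9 kcal/mol in free energy (harmonic, 1 atm) above the separated molecules at ωB97M-V/def2-TZVP//B3LYP-D3(BJ)/def2-SVP in the gas phase. Another treatment of the vibrations gives a barrier that comes to 36.7 kcal/mol in free energy (low modes after Grimme, 1 atm) above the separated molecules at ωB97M-V/def2-TZVP//B3LYP-D3(BJ)/def2-SVP in the gas phase.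

The standard state of a dissolved species is the reference concentration at which its free energy is quoted. With the other standard state, the harmonic treatment gives a barrier that comes to 34.0 kcal/mol in free energy (harmonic, 1 M) above the separated molecules at ωB97M-V/def2-TZVP//B3LYP-D3(BJ)/def2-SVP in the gas phase. The second treatment of the vibrations then gives a barrier that comes to 34.8 kcal/mol in free energy (low modes after Grimme, 1 M) above the separated molecules at ωB97M-V/def2-TZVP//B3LYP-D3(BJ)/def2-SVP in the gas phase.

What happens when the geometries stay and the method for the energy changes? One set of structures, the saddle point and the minima on both sides as optimised at B3LYP-D3(BJ)/def2-SVP, gives a barrier in electronic energy above the separated molecules in the gas phase of 19.8 kcal/mol at B3LYP-D3(BJ)/def2-SVP, 16.3 kcal/mol at PBE0-D3(BJ)/def2-SVP, 24.2 kcal/mol at ωB97X-D/6-311+G(d,p) and 22.5 kcal/mol at ωB97M-V/def2-TZVP. Each of these can be set against the level of the geometries. From B3LYP-D3(BJ)/def2-SVP to PBE0-D3(BJ)/def2-SVP//B3LYP-D3(BJ)/def2-SVP the barrier, counted from the separated molecules, falls by 3.5 kcal/mol; both barriers are in electronic energy in the gas phase. From B3LYP-D3(BJ)/def2-SVP to ωB97X-D/6-311+G(d,p)//B3LYP-D3(BJ)/def2-SVP the barrier, counted from the separated molecules, rises by 4.4 kcal/mol; both barriers are in electronic energy in the gas phase.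

What does a continuum medium do to the barrier? For one medium, going from the gas phase to a conductor-like polarizable continuum model of acetonitrile at B3LYP-D3(BJ)/def2-SVP, in electronic energy, raises the barrier, counted from the separated molecules, by 1.2 kcal/mol. The second model of that medium belongs beside it: going from the gas phase to the SMD (solvation model based on density) continuum model of acetonitrile at B3LYP-D3(BJ)/def2-SVP, in electronic energy, raises the barrier, counted from the separated molecules, by 2.0 kcal/mol. For the other medium, going from the gas phase to a conductor-like polarizable continuum model of toluene at B3LYP-D3(BJ)/def2-SVP, in electronic energy, moves the barrier, counted from the separated molecules, by 0.7 kcal/mol: the two values count as about the same. Its second model belongs beside that: going from the gas phase to the SMD (solvation model based on density) continuum model of toluene at B3LYP-D3(BJ)/def2-SVP, in electronic energy, raises the barrier, counted from the separated molecules, by 2.0 kcal/mol.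

Where does the step lead? The path has a reaction energy of -95.1 kcal/mol in electronic energy between the minima at the two ends of the path at B3LYP-D3(BJ)/def2-SVP in the gas phase. The step has a reaction energy of -98.0 kcal/mol in electronic energy between the minima at the two ends of the path at ωB97M-V/def2-TZVP//B3LYP-D3(BJ)/def2-SVP in the gas phase.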